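`COc1n[c:9]([N:4]2[CH2:5][CH2:1][N:6]([CH3:3])[CH2:7][CH2:8]2)[n:2]c(OC)c1Sc1cccc(NC(=O)C2CCCCC2)c1`

A: Start with the saturated ring, C1-C5-N4-C8-C7-N6, where N4 and N6 face each other across the ring and C5, C1, C7 and C8 are methylene carbons.

B: Show me the whole molecule.

A: Here it is: `COc1n[c:9]([N:4]2[CH2:5][CH2:1][N:6]([CH3:3])[CH2:7][CH2:8]2)[n:2]c(OC)c1Sc1cccc(NC(=O)C2CCCCC2)c1`

B: I see C3, a methyl group, on N6. N4 carries C9, a pyrimidine carbon bonded to N2 and to the other ring nitrogen. Across that aromatic ring, a pair of methoxy groups flanks the carbon that bears a sulfur bridge. The bridge leads to a benzene ring, which carries an amide nitrogen acylated by a cyclohexane carbonyl group.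

A: No bond forms or breaks: this is a piperazine ring leaving its chair.

B: Where does the methyl group on N6 start?

A: In the chair, C3 on N6 is equatorial.

B: Which forms does the ring connect?

A: The two minima are a chair and a boat-like form.

B: Does N4 stay pyramidal along the path, or does it go flat?

A: The sum of the three bond angles at N4 reads 360° at the top, against about 355° in the chair and about 360° in the boat-like form.

B: Does the pyrimidine ring stay aligned with N4 at the saddle point?

A: The twist about C9-N4 (zero when flat) is about 0° at the top.

B: How deeply does the ring fold?

A: In the chair the total pucker of the ring is 0.56 Å, at the top 0.62 Å, in the boat-like form 0.73 Å.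

B: Now the energies. What is their basis?

A: Barriers are gas-phase electronic energies above the starting form. The numbers come from OrbMol v2, a neural network potential that learned from ωB97M-V/def2-TZVPD calculations; only one starting conformer was followed.

B: How high is the barrier?

A: The ring makes a climb of 7.5 kcal/mol to the saddle point.

B: Where does it end up?

A: The second minimum sits 5.9 kcal/mol above the first. From there, the ring faces a return barrier of 1.6 kcal/mol.

B: Does the path reach the other chair?

A: This is the first leg of a ring inversion; the way on to the other chair was not computed.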